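`CO[C:1]1=[CH:5]C[CH:7]=[CH:4]1.N#C[C:6]#[CH:8]`

A methoxy group sits on C1, next to the reacting carbon C5, and a cyano group sits on the reacting carbon C6: `CO[C:1]1=[CH:5]C[CH:7]=[CH:4]1.N#C[C:6]#[CH:8]>>CO[C:1]1=[CH:4][C@H:7]2C[C@@H:5]1[CH:8]=[C:6]2C#N`.

As drawn, from left to right, this step is a Diels-Alder reaction with an alkyne as the dienophile.

The five-membered ring on the left holds two double bonds, C1-C5 and C4-C7, linked through the single bond C1-C4, and a methylene carbon stands between C5 and C7. The other molecule on the left has the triple bond C8-C6, with one hydrogen on C8. The right side is one molecule, a ring of six carbons with the methylene carbon as a bridge across it. Two bonds are new there. C5-C8 forms between the ring carbon next to the methoxy group and the alkyne carbon that carries the hydrogen. C7-C6 forms between the other end of the diene and the alkyne carbon that carries the cyano group. No link between two atoms is gone. C5-C1 and C4-C7 drop to single bonds, C1-C4 rises to a double bond, and C8-C6 drops to a double bond. The methoxy group now stands on one double bond of the product and the cyano group on the other. C5 and C7 are the bridgehead carbons, and the drawing of the product gives each a definite configuration.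

For both reaction energies the reactant side's energy is taken off the product side's: a difference between the separate, relaxed molecules of the two sides; geometries, harmonic frequencies and energies are all computed at B3LYP-D3(BJ)/def2-SVP in the gas phase; the class is one in which two molecules become one. In electronic energy the reaction energy is -39.8 kcal/mol, with zero-point energy -34.9 kcal/mol: this step's correction comes to +4.9 kcal/mol. Every vibration keeps some energy even at absolute zero, its zero-point energy; one molecule made from two has more vibrations than the two had together. Over 22,029 computed steps of every class in which two molecules become one (up to 28 non-hydrogen atoms), the median correction is +4.5 kcal/mol, four in five from +3.4 kcal/mol to +5.6 kcal/mol; where no class is known, add 4.5 kcal/mol to the electronic reaction energy and keep a margin of 1.1 kcal/mol. That margin comes from the classes counted, most of them cycloadditions, and holds less often outside them. Counting this class alone, 121 steps give a median correction of +4.5 kcal/mol, four in five between +3.7 kcal/mol and +5.2 kcal/mol; the step told here stands inside that range. The class's rule gives a further step's reaction energy with zero-point energy as its electronic reaction energy plus 4.5 kcal/mol, give or take 0.8 kcal/mol, as far as that range reaches from the median; a margin here is on the correction alone, not on the reaction energy's own accuracy. The coarser rule, worked on this step, gives -35.3 kcal/mol where the calculation has -34.9 kcal/mol: 0.4 kcal/mol apart, inside the coarser rule's margin of 1.1 kcal/mol. By the class's rule the estimate is -39.8 kcal/mol plus 4.5 kcal/mol, or -35.3 kcal/mol: a gap of 0.4 kcal/mol to the computed -34.9 kcal/mol, inside that rule's margin of 0.8 kcal/mol; of the two rules neither lands nearer.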